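`C=[CH:3][C:8](N)(N)[C:5](C)=O`

The ring in which the bonds change holds four reacting atoms at the saddle point, C3, C8, C5 and H3, and it belongs to the step `C=[CH:3][C:8](N)(N)[C:5](C)=O>>C=[C:3]=[C:8](N)N.C[CH:5]=O`. Sorted by what happens to the bonds, this step stands with steps that start from one molecule, from two public data sets, recomputed at one level, in which likewise a carbon-hydrogen bond forms, a carbon-carbon bond breaks, a carbon-hydrogen bond breaks and a carbon-carbon single bond becomes a double bond. Of a structure only the changing bonds, and which of them have an atom in common, decide on membership; 10 non-hydrogen atoms is the largest member's size. The reactant `C=[CH:3][C:8](N)(N)[C:5](C)=O` is an open-chain ketone built round the saturated carbon C8. C8 carries two amino groups and two carbon neighbours, C3 and C5. C3 is the inner carbon of a vinyl group: it is joined by a double bond to a terminal methylene and by a single bond to C8, and it bears the hydrogen H3. C5 is the carbonyl carbon of an acetyl group, bearing a methyl group and the carbonyl oxygen beside its bond to C8. In the step, C3-H3 breaks and C5-H3 forms. C8-C5 breaks, and this parts the reactant into two molecules. C8-C3 rises to a double bond. The product `C=[C:3]=[C:8](N)N` is an allene, in which C3 stands between the methylene end and C8 with a double bond to each and bears no hydrogen. The other product, `C[CH:5]=O`, is acetaldehyde, and C5 is now its aldehyde carbon, bearing the former H3. B3LYP-D3(BJ)/def2-SVP, gas phase, for energies, geometries and harmonic frequencies alike; in this class one molecule passes through the saddle point, and both barriers count from the minimum at the reactant end of the path. Vibrations keep half a quantum each even at absolute zero: the zero-point energy; its change on the way to the saddle point goes into the barrier. This step's barrier: 89.3 kcal/mol in electronic energy, 85.4 kcal/mol with zero-point energy; the correction is -3.9 kcal/mol. -3.7 kcal/mol is the median correction over 270 of the class's steps, and -5.7 kcal/mol to -2.9 kcal/mol holds four in five of them; the step told here lies inside that range. With only the electronic barrier of a further step in hand: take off 3.7 kcal/mol, keep 2.0 kcal/mol as margin; at least four of five counted steps lay inside. On this step the rule predicts 85.6 kcal/mol, the calculation finds 85.4 kcal/mol, 0.2 kcal/mol away, inside the margin.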